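We begin with the frontier orbitals of the two molecules on the board, `CS(=O)(=O)[N:8]=[N+:2]=[N-:6].N#CC[CH:3]=[CH2:4]>>CS(=O)(=O)[N:8]1[N:2]=[N:6][CH2:4][C@H:3]1CC#N`. Partner A is `CS(=O)(=O)[N:8]=[N+:2]=[N-:6]`, which bears N2, N6 and N8, and partner B is `[CH2:4]=[CH:3]CC#N`, which bears C3 and C4. Here the level is B3LYP-D3(BJ)/def2-SVP in the gas phase, energies are told in electronic energy and a barrier is measured from the complex of the two partners, save where something else is named. Partner A brings the HOMO of partner A at -8.2 eV and the LUMO of partner A at -2.1 eV. Partner B brings the HOMO of partner B at -7.9 eV and the LUMO of partner B at -0.5 eV. Which pairing of a filled orbital with an empty one lies closer? The gap from the HOMO of partner A to the LUMO of partner B, 7.7 eV, is larger than the gap from the HOMO of partner B to the LUMO of partner A, 5.8 eV.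

Now let us read the drawing. N8 carries the methylsulfonyl group and stands at one end of the chain of three nitrogens, with N6 at the other end. C3 carries the cyanomethyl group, and C4 is the terminal methylene carbon. In the product N8 is bonded to C3 and N6 to C4, so a five-membered ring closes. Two bonds form, N8-C3 and N6-C4, while N8-N2 drops to a single bond and C3-C4 drops to a single bond. As drawn, from left to right, this step is a 1,3-dipolar cycloaddition of an azide to an alkene.

That leaves us with several open questions. How long are the two new bonds at the transition state? How far has each one come? And what does the climb cost us?

We take the lengths to begin with. The optimised structure has N8-C3 at 2.21 Å and N6-C4 at 2.10 Å at the transition state. The product has an N8-C3 distance of 1.47 Å at the product end of the path and an N6-C4 distance of 1.48 Å. To see how far the bonds have come, we need one convention: bond orders are Wiberg bond orders in the IAO basis and charges are IAO charges. The two new bonds show a bond order of 0.29 for N8-C3 at the transition state and a bond order of 0.39 for N6-C4. The two drawn double bonds show a bond order of 1.35 for N8-N2 and a bond order of 1.55 for C3-C4. In terms of progress, N8-C3 stands at 31% of its change in bond order, and N6-C4 stands at 39% of its change in bond order. The two forming bonds have made 35% of their change in bond order on average. Where does this place the structure between the two ends? The saddle point is early, and the path has a single stage.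

How high is the climb, then? The calculation gives a 19.8 kcal/mol barrier at B3LYP-D3(BJ)/def2-SVP in the gas phase, in electronic energy, above the complex of the two partners. What does it cost to bend each partner into shape? The electronic distortion energy of partner A at B3LYP-D3(BJ)/def2-SVP in the gas phase, 25.4 kcal/mol, is larger than that of partner B, 8.0 kcal/mol. Against that cost we set an electronic interaction energy of -21.7 kcal/mol between the two distorted partners at the transition state at B3LYP-D3(BJ)/def2-SVP in the gas phase. And where does the step end? The path closes with a -21.5 kcal/mol reaction energy at B3LYP-D3(BJ)/def2-SVP in the gas phase, in electronic energy, between the minima at the two ends of the path.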